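`CC(C)(C)[C:5]([C:8](C)=[O:6])=[C:2](C)[CH3:9]`

The bonds to be made and broken are H9-O6 and H9-C9, in this reaction: `CC(C)(C)[C:5]([C:8](C)=[O:6])=[C:2](C)[CH3:9]>>CC(C)(C)/[C:5](=[C:8](\C)[OH:6])[C:2](C)=[CH2:9]`. The step drawn here, read from left to right, is a [1,5] sigmatropic shift of hydrogen from a methyl group, cis to the carbonyl group, to the oxygen of an enone or enal, giving a dienol.

The reactant is an enone with a fully substituted carbon-carbon double bond, C2 to C5. Its carbonyl carbon, C8, carries a methyl group, is double-bonded to O6 and is joined by a single bond to C5. C5 carries a tert-butyl group. C2 carries two methyl groups: one of them is C9, and H9 is one of the three hydrogens on C9. The chain C9, C2, C5, C8, O6 links the carbon that gives up H9 to the oxygen that receives it. H9-C9 breaks and H9-O6 forms. C8-O6 drops to a single bond and C5-C8 rises to a double bond; C2-C5 drops to a single bond and C9-C2 rises to a double bond. In the dienol product, O6 bears the former H9 as a hydroxyl group on C8, and C9 is a methylene end with two hydrogens.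

Both barriers count from the reactant at its lowest located minimum, at B3LYP-D3(BJ)/def2-SVP in the gas phase, with geometries and harmonic frequencies of that level; in this class one molecule passes through the saddle point. To the electronic barrier is added the change in zero-point energy, the energy that a molecule's vibrations keep even at absolute zero. This step's correction, -2.2 kcal/mol, is the barrier with zero-point energy, 26.7 kcal/mol, less the electronic barrier, 28.9 kcal/mol. Four in five of 225 counted steps of the class show a correction from -2.8 kcal/mol to -2.5 kcal/mol, median -2.6 kcal/mol; this step's correction lies over that range. The electronic barrier of a further step, lowered by 2.6 kcal/mol, estimates the barrier with zero-point energy; the margin, 0.2 kcal/mol, was enough for at least four in five counted steps. Tried on this step: 28.9 kcal/mol with 2.6 kcal/mol taken off comes to 26.3 kcal/mol; the calculation gives 26.7 kcal/mol: 0.4 kcal/mol off, outside the margin.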